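The question is how high the barrier lies and what the transition state looks like for `C[S:3]C.CO[CH2:7][Br:1]>>CO[CH2:7][S+:3](C)C.[Br-:1]`.

The forecaster could see the two structures, the bonds that change, the level and the medium, and it could see no number of the calculation. The step drawn here, read from left to right, is a bimolecular alkylation of a sulfide by an alkyl halide to a sulfonium salt. Partner A is `C[S:3]C`, which bears S3, and partner B is `CO[CH2:7][Br:1]`, which bears Br1 and C7. In the drawing, S3 carries two methyl groups. C7 is a methylene carbon joined to Br1 and to the oxygen of a methoxy group. The bond S3-C7 forms and the bond C7-Br1 breaks. Two neutral molecules stand on the left, and a cation and a bromide anion stand on the right.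

The forecaster reasoned that an oxygen lone pair next to C7 should support positive character at that carbon. It reasoned that this support should bring the barrier down. The forecaster judged that the soft, polarizable sulfur should be well matched to bromide as a soft leaving group. It expected the polar medium to help a step that forms charges from neutral partners. From all this the forecaster concluded that the barrier above the complex should stay within reach. The forecaster pictured a loose saddle point, with the bond to bromine stretched and the bond to sulfur still long. It guessed one distance for S3-C7 and one distance for C7-Br1. The forecaster argued that the sulfonium ion and the solvated bromide should lie below the start, and that the transition state should therefore stand early rather than central.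

What does the optimised saddle point look like? The breaking bond starts from C7-Br1 measuring 2.08 Å at the reactant end of the path. At the saddle point the calculation has C7-Br1 measuring 2.74 Å at the transition state. The forecast of 2.45 Å for C7-Br1 was 0.29 Å too short. For the forming bond the optimised structure has S3-C7 measuring 2.73 Å; the forecast of 2.45 Å for S3-C7 was 0.28 Å too short. The same bond ends at S3-C7 measuring 1.88 Å at the product end of the path. The three reacting atoms make an angle S3-C7-Br1 of 156° at the transition state. The path has a single stage.

How far has each bond come at that point? For this question, bond orders are Wiberg bond orders in the IAO basis and charges are IAO charges, at B3LYP-D3(BJ)/ma-def2-SVP (with p functions on hydrogen). The two reacting bonds stand at a bond order of 0.23 for S3-C7 at the transition state and a bond order of 0.28 for C7-Br1. S3-C7 has covered 25% of the way to its product bond order, and C7-Br1 has covered 68% of the way to its product bond order. On average the two forming and breaking bonds stand at 46% of their change in bond order. The step shows a synchronicity of 0.54 at the transition state. The blind forecast that the transition state would be early does not hold: the saddle point is central.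

Where has the charge gone? The sulfur has 0.04 e on S3 at the reactant end of the path, then 0.18 e on S3 at the transition state. The bromine has -0.25 e on Br1 at the reactant end of the path, then -0.77 e on Br1 at the transition state. Between the two molecules, partner A has given up 0.19 e of charge at the transition state, and partner B has taken up 0.19 e of charge at the transition state. The frontier orbitals give the direction of that flow a reference: the gap from the HOMO of partner B to the LUMO of partner A at B3LYP-D3(BJ)/ma-def2-SVP (with p functions on hydrogen), 8.1 eV, is larger than the gap from the HOMO of partner A to the LUMO of partner B at B3LYP-D3(BJ)/ma-def2-SVP (with p functions on hydrogen), 5.4 eV.

Now the energies: energies are given in electronic energy at ωB97M-V/def2-TZVP//B3LYP-D3(BJ)/ma-def2-SVP (with p functions on hydrogen) in a conductor-like polarizable continuum model of acetonitrile, unless something else is named, and a barrier is counted from the complex of the two partners; the geometries were optimised in that medium too. The cost of reshaping the two molecules comes next: the electronic distortion energy of partner B at B3LYP-D3(BJ)/ma-def2-SVP (with p functions on hydrogen) in a conductor-like polarizable continuum model of acetonitrile, 10.7 kcal/mol, is larger than that of partner A, 0.1 kcal/mol. Distortion and attraction then meet in one balance: the 0.1 kcal/mol of electronic energy to distort partner A, the 10.7 kcal/mol of electronic energy to distort partner B and the electronic interaction energy of -8.6 kcal/mol between them add up to the barrier of 2.2 kcal/mol in electronic energy above the separated molecules at B3LYP-D3(BJ)/ma-def2-SVP (with p functions on hydrogen) in a conductor-like polarizable continuum model of acetonitrile. The medium enters that same barrier as well: going from the gas phase to a conductor-like polarizable continuum model of acetonitrile at B3LYP-D3(BJ)/ma-def2-SVP (with p functions on hydrogen), both on the geometries optimised in a conductor-like polarizable continuum model of acetonitrile, in electronic energy, lowers the barrier, counted from the separated molecules, by 12.7 kcal/mol.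

What remains is the height asked for at the start. The calculation gives a barrier in electronic energy above the complex of the two partners at ωB97M-V/def2-TZVP//B3LYP-D3(BJ)/ma-def2-SVP (with p functions on hydrogen) in a conductor-like polarizable continuum model of acetonitrile that comes to 9.4 kcal/mol. The blind forecast of 12.0 kcal/mol for the barrier in electronic energy above the complex of the two partners at ωB97M-V/def2-TZVP//B3LYP-D3(BJ)/ma-def2-SVP (with p functions on hydrogen) in a conductor-like polarizable continuum model of acetonitrile was 2.6 kcal/mol too high.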